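How far apart do the two barriers of the step `C[C:6](O)=[O:3].C=[C:1]=[CH:8]C>>C=[C:1]1[C:6](C)(O)[O:3][CH:8]1C` lie, and what margin does a further step of its class need? The ring of atoms in which the bonds change runs through C6, C1, C8 and O3 at the saddle point, four atoms in all. The steps classed with this one are steps that start from two molecules, taken from a public data set and computed anew; they share one pattern of bonds with it: a carbon-carbon bond forms, a carbon-oxygen bond forms, a carbon-carbon double bond becomes a single bond and a carbon-oxygen double bond becomes a single bond. Of a structure only the changing bonds, and which of them have an atom in common, decide on membership; 10 non-hydrogen atoms is the largest member's size. One molecule is acetic acid, `C[C:6](=[O:3])O`: its carboxyl carbon C6 bears a methyl group and a hydroxyl group and is double-bonded to O3. The other is the allene `C=[C:1]=[CH:8]C`: its central carbon C1 is double-bonded to a methylene end and to C8, and C8 bears a hydrogen and a methyl group. The bond C6-C1 forms, and the bond O3-C8 forms; each of these joins an atom of the acid to an atom of the allene. The bond C8-C1 drops to a single bond, and the bond C6-O3 drops to a single bond. The product `C=[C:1]1[CH:8](C)[O:3][C:6]1(C)O` has a new four-membered ring, closed by one oxygen and three carbons. In that ring C6 now carries two oxygens, C8 is bonded to O3, and C1 has the methylene end as its one double bond, pointing out of the ring. The two barriers are taken from the separated molecules; one level serves throughout, B3LYP-D3(BJ)/def2-SVP, for geometries and harmonic frequencies too; free energies are for ideal gases at 1 atm each, 298.15 K; in this class two molecules meet at the saddle point. To the electronic barrier are added the changes in zero-point energy and thermal enthalpy and the entropy term, which is minus the temperature times the change in entropy. This step's barrier is 57.6 kcal/mol in electronic energy and 70.8 kcal/mol in free energy: a correction of +13.2 kcal/mol. Two molecules become one unit at the saddle point, so free motion turns into vibration: the entropy term alone comes to +13.5 kcal/mol. Four in five of 181 counted steps of the class show a correction from +12.1 kcal/mol to +15.3 kcal/mol, median +13.7 kcal/mol; this step's correction lies inside that range. For a further step of the class: its electronic barrier plus 13.7 kcal/mol, margin 1.6 kcal/mol: enough in at least four of five counted steps. Here: 71.3 kcal/mol by the sum, 70.8 kcal/mol by the calculation: 0.5 kcal/mol apart, inside the margin.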